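In the step `CC(=O)[C:8]#[N+:7][S-:2].C/[N:1]=[CH:5]/CCC#N>>CC(=O)[C:8]1=[N:7][S:2][N:1](C)[C@@H:5]1CCC#N`, an acetyl group sits on C8, and C8 is triply bonded to N7. N7 carries the formal positive charge, and S2, its neighbour, carries the formal negative charge. S2 bears no other group. In the second partner, a methyl group sits on N1, which is doubly bonded to C5. C5 bears one hydrogen and a chain of two methylene units that ends in a cyano group. The drawing shows two new bonds, C8-C5 and S2-N1. C8-N7 drops to a double bond, and C5-N1 drops to a single bond. The acetyl group stays on C8, the methyl group stays on N1, and the chain stays on C5. The product is drawn with a five-membered ring. The step drawn here, read from left to right, is a 1,3-dipolar cycloaddition of a nitrile sulfide to an imine. This way round is computed here as a rival to the other one; whether partners of these two kinds take it in an experiment is not said here.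

How high is the barrier to this ring closure, from which starting point is it counted, and what does it come to with other levels of theory on the same geometries? The level is ωB97M-V/def2-TZVP//B3LYP-D3(BJ)/def2-SVP in the gas phase and the energies are given in electronic energy, unless something else is named; a barrier is counted from the separated molecules. The saddle point carries a barrier in electronic energy above the separated molecules at ωB97M-V/def2-TZVP//B3LYP-D3(BJ)/def2-SVP in the gas phase that comes to 11.8 kcal/mol. The two partners also form a complex, and this minimum at the reactant end of the path is a starting point of its own. That zero gives a barrier in electronic energy above the complex of the two partners at ωB97M-V/def2-TZVP//B3LYP-D3(BJ)/def2-SVP in the gas phase that comes to 19.1 kcal/mol. For the two zeros side by side, counted from the complex of the two partners the barrier in electronic energy at B3LYP-D3(BJ)/def2-SVP in the gas phase is 9.8 kcal/mol higher than counted from the separated molecules. Keep basis-set superposition in mind: with a double-zeta basis, partners that sit close use each other's basis functions, so the complex and the saddle point both come out a few kcal/mol too low relative to the separated molecules.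

The next question concerns the level of theory. What does each one give when the structures stay as they are? Side by side, the barrier in electronic energy above the separated molecules in the gas phase, always with the saddle point and the minima on both sides as optimised at B3LYP-D3(BJ)/def2-SVP, comes to 5.8 kcal/mol at B3LYP-D3(BJ)/def2-SVP, 9.7 kcal/mol at B3LYP-D3(BJ)/def2-TZVP, 10.5 kcal/mol at ωB97X-D/def2-SVP, 14.2 kcal/mol at ωB97X-D/def2-TZVP and 11.8 kcal/mol at ωB97M-V/def2-TZVP. Set against B3LYP-D3(BJ)/def2-SVP, B3LYP-D3(BJ)/def2-TZVP//B3LYP-D3(BJ)/def2-SVP raises the barrier, counted from the separated molecules, by 3.9 kcal/mol, both in electronic energy in the gas phase. In the same comparison, set against B3LYP-D3(BJ)/def2-SVP, ωB97X-D/def2-SVP//B3LYP-D3(BJ)/def2-SVP raises the barrier, counted from the separated molecules, by 4.7 kcal/mol, both in electronic energy in the gas phase. Set against B3LYP-D3(BJ)/def2-SVP, ωB97X-D/def2-TZVP//B3LYP-D3(BJ)/def2-SVP raises the barrier, counted from the separated molecules, by 8.4 kcal/mol, both in electronic energy in the gas phase.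

Where does the step lead? The path has a reaction energy in electronic energy between the minima at the two ends of the path at ωB97M-V/def2-TZVP//B3LYP-D3(BJ)/def2-SVP in the gas phase that comes to -36.5 kcal/mol. It also has a reaction energy in electronic energy between the minima at the two ends of the path at B3LYP-D3(BJ)/def2-SVP in the gas phase that comes to -24.3 kcal/mol.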